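The forecaster thought at once of the tethered alkene and the four-carbon unit facing it. Let us write the step on the board and look at what that thought started from: `CO/[C:3]([CH:1]=[CH2:4])=[CH:5]\CCC/[CH:9]=[CH:2]/F>>CO[C:3]1=[CH:1][CH2:4][C@H:2](F)[C@H:9]2CCC[C@H:5]12`.

The step drawn here, read from left to right, is an intramolecular Diels-Alder reaction.

Read the labels with us. C4, C1, C3 and C5 make up the four-carbon unit, and the inner carbon C3 carries a methoxy group. C9 and C2 are the alkene, with a fluorine on C2. Three methylene groups tie C9 back to C5. Two bonds form, C4-C2 and C5-C9, and that closes a six-membered ring fused to a five-membered ring. As drawn, C1-C3 rises to a double bond, while C4-C1, C3-C5 and C2-C9 each drop to a single bond.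

Now the reasoning from the drawing alone. The forecaster reasoned that the methoxy group on C3 would push electron density toward C5. It reasoned that fluorine on C2 would push the acceptor character of the alkene toward C9, a premise that is probably mistaken, since fluorine donates π density toward C9 and tends to leave C2 the more electrophilic end. The forecaster concluded that C5 and C9 would be the better-matched pair, and that the short tether would hold them close. So C5-C9 should be clearly the shorter forming bond at the transition state, while C4-C2 should trail it. The forecaster judged the alkene to be weakly activated and the electronic match to be mild. It argued that a trans fusion would be hard on the short tether. From those points the forecaster guessed a figure for the barrier. The forecaster pictured bond formation as partly advanced, and it concluded that the transition state would be central.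

Now to the calculation, on the path whose saddle point has a trans ring fusion. We begin with geometry, the plainest thing to read off a saddle point. The optimised structure has C4-C2 at 2.29 Å at the transition state. The forecast of 2.35 Å for C4-C2 came out 0.06 Å too long, which counts as a hit. The partner bond sits at C5-C9 at 2.25 Å. The forecast of 2.15 Å for C5-C9 came out 0.10 Å too short, which counts as a hit. C5-C9 at the transition state, 2.25 Å, is shorter than C4-C2, 2.29 Å. For scale, the finished ring has C4-C2 at 1.53 Å at the product end of the path and C5-C9 at 1.53 Å.

How far have the bonds come at the saddle point? For that we turn to bond orders. The bond orders are of Wiberg's kind, in the IAO basis and the charges are IAO charges, at B3LYP-D3(BJ)/def2-SVP. On the forming side, the bond order of C4-C2 at the transition state, 0.33, and that of C5-C9, 0.32, are about the same. In the four-carbon unit we read C4-C1 with a bond order of 1.54 at the transition state, C1-C3 with a bond order of 1.29 and C3-C5 with a bond order of 1.43. The alkene contributes C2-C9 with a bond order of 1.51. Counted against the two ends of the path, C4-C2 has made 33% of its change in bond order, and C5-C9 has made 33% of its change in bond order. C4-C2 and C5-C9 are about equally far along at the transition state, and on average the two forming bonds stand at 33% of their change in bond order at the transition state. Along the path the bonds change in one stage. The blind forecast that the transition state would be central does not hold: this is an early transition state.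

That leaves the energy of the step. Unless something else is named, an energy here is an electronic energy at ωB97M-V/def2-TZVP on geometries from B3LYP-D3(BJ)/def2-SVP in the gas phase and a barrier is counted from the minimum at the reactant end of the path. Across the whole step we get a reaction energy of -44.9 kcal/mol at ωB97M-V/def2-TZVP//B3LYP-D3(BJ)/def2-SVP in the gas phase, in electronic energy, between the minima at the two ends of the path. The climb comes out as a barrier of 28.4 kcal/mol at ωB97M-V/def2-TZVP//B3LYP-D3(BJ)/def2-SVP in the gas phase, in electronic energy, above the minimum at the reactant end of the path. The blind forecast of 28.0 kcal/mol for the barrier in electronic energy above the minimum at the reactant end of the path at ωB97M-V/def2-TZVP//B3LYP-D3(BJ)/def2-SVP in the gas phase came out 0.4 kcal/mol too low, which counts as a hit.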